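The forecaster had the structures, the bonds that change, the level and the medium in front of it, and it had no number of the calculation. The reaction as drawn is `CC(=O)/[CH:8]=[N+:5](\C)[CH2-:7].C/[CH:6]=[CH:3]/[N+](=O)[O-]>>CC(=O)[C@H:8]1[N:5](C)[CH2:7][C@@H:3]([N+](=O)[O-])[C@@H:6]1C`. As drawn, from left to right, this step is a 1,3-dipolar cycloaddition of an azomethine ylide to an alkene. Partner A is `[CH2-:7]/[N+:5](C)=[CH:8]/C(C)=O`, which bears N5, C7 and C8, and partner B is `C/[CH:6]=[CH:3]/[N+](=O)[O-]`, which bears C3 and C6.

In the drawing, the acetyl group stands on C8 and C7 is a methylene end with a formal negative charge. N5 lies between them and bears a methyl group and a formal positive charge. On partner B the nitro group stands on C3 and a methyl group stands on C6. Two bonds form, C8-C6 and C7-C3, and the double bonds C6-C3 and C8-N5 drop to single bonds. The product as drawn holds a five-membered ring with one nitrogen in it.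

The forecaster reasoned that C7 would carry the bulk of the negative charge. It expected the acetyl group to spread the share on C8 and to make that end less nucleophilic. The forecaster assumed that the nitro group would pull electron density strongly. It expected C7-C3 to be the more advanced bond at the transition state, with a shorter distance than C8-C6. The forecaster judged that C8-C6 would stay the longer contact, joining two substituted carbons. For the energy, the forecaster thought partner B highly activated and partner A reactive. It expected the acetyl group to temper partner A. From that balance it guessed a value for the barrier. The forecaster inferred that both forming bonds would still be long and the ring far from closed at the transition state, and it concluded that the transition state would be early.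

Now the saddle point itself. The calculation locates it with a single imaginary frequency of 306i cm-1, and along the path the bonds change in one stage. The structure is endo, and the carbonyl of the acetyl group is s-cis to the reacting double bond C8-N5. The optimised geometry has C8-C6 at 2.30 Å at the transition state. The forecast of 2.50 Å for C8-C6 proved 0.20 Å too long. At the other new bond the geometry has C7-C3 at 2.37 Å. The forecast of 2.20 Å for C7-C3 proved 0.17 Å too short.

How far have the bonds come? For scale, the product has C8-C6 at 1.58 Å at the product end of the path and C7-C3 at 1.55 Å. By bond order is meant the Wiberg bond order in the IAO basis, by charge the IAO charge, at B3LYP-D3(BJ)/def2-SVP. The saddle point shows C8-C6 with a bond order of 0.33 at the transition state and C7-C3 with a bond order of 0.25. Inside the partners stand C6-C3 with a bond order of 1.48 and C7-N5 with a bond order of 1.44. C8-C6 has covered 32% of the way to its product bond order, and C7-C3 has covered 24% of the way to its product bond order. The forecast that C7-C3 would be the shorter and more advanced bond does not hold. On average the two forming bonds stand at 28% of their change in bond order. The blind forecast that the transition state would be early holds: the transition state is early.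

Now the energies. Energies are given in free energy (harmonic, 1 M) at ωB97M-V/def2-TZVP//B3LYP-D3(BJ)/def2-SVP in the gas phase and a barrier is counted from the complex of the two partners, unless something else is named. How do the frontier orbitals of the two partners line up? The gap from the HOMO of partner A to the LUMO of partner B at B3LYP-D3(BJ)/def2-SVP, 2.8 eV, is smaller than the gap from the HOMO of partner B to the LUMO of partner A at B3LYP-D3(BJ)/def2-SVP, 6.5 eV. On the cost of reshaping the partners, the electronic distortion energy of partner A at B3LYP-D3(BJ)/def2-SVP in the gas phase, 8.9 kcal/mol, and that of partner B, 9.0 kcal/mol, are about the same. Against that stands an electronic interaction energy of -23.9 kcal/mol between the two distorted partners at the transition state at B3LYP-D3(BJ)/def2-SVP in the gas phase. The whole step carries a -40.0 kcal/mol reaction energy at ωB97M-V/def2-TZVP//B3LYP-D3(BJ)/def2-SVP in the gas phase, in free energy (harmonic, 1 M), between the minima at the two ends of the path. For the climb itself the calculation gives a barrier of 8.3 kcal/mol at ωB97M-V/def2-TZVP//B3LYP-D3(BJ)/def2-SVP in the gas phase, in free energy (harmonic, 1 M), above the complex of the two partners. The blind forecast of 14.0 kcal/mol for the barrier in free energy (harmonic, 1 M) above the complex of the two partners at ωB97M-V/def2-TZVP//B3LYP-D3(BJ)/def2-SVP in the gas phase proved 5.7 kcal/mol too high.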